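`Cl[c:1]1o[cH:9][cH:7][cH:3]1.FC(F)C[CH:2]=[O:8]`

On the furan, C1 carries the chlorine and sits beside the ring oxygen; C9, the other carbon beside that oxygen, carries only hydrogen. On the aldehyde, C2 carries a hydrogen, O8 and the difluoroethyl chain. The reaction as drawn: `Cl[c:1]1o[cH:9][cH:7][cH:3]1.FC(F)C[CH:2]=[O:8]>>FC(F)C[C@H:2]1[C@H:9]2O[C@:1](Cl)([CH:3]=[CH:7]2)[O:8]1`. As drawn, from left to right, this step is a hetero-Diels-Alder reaction of a diene with a heterodienophile. The new bonds are C9-C2 and C1-O8. C1 then bears the chlorine and two oxygens. As drawn, C2-O8, C9-C7 and C3-C1 each drop to a single bond, while C7-C3 rises to a double bond. This path is the exo one, and the reacting atoms form a ring of six atoms.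

The forecaster reasoned that the furan would have to give up its aromatic stabilization as it bends. The forecaster argued that a carbonyl double bond would be a poor dienophile without acid activation. The chlorine on C1 should slightly deactivate the diene. The difluoroethyl group should give a small help by making the carbonyl a bit more electrophilic. For the overall energy, the forecaster expected the exchange of the carbonyl double bond and ring bonds for two single bonds to be close to thermoneutral. The new centre at C1 should tip it slightly downhill in electronic energy.

So how high is the barrier? Convention first: the level is ωB97M-V/def2-TZVP//B3LYP-D3(BJ)/def2-SVP in the gas phase, the energies are given in electronic energy and a barrier is counted from the separated molecules, unless something else is named. The saddle point lies at a 21.9 kcal/mol barrier above the separated molecules, in electronic energy at ωB97M-V/def2-TZVP//B3LYP-D3(BJ)/def2-SVP in the gas phase. The blind forecast of 31.0 kcal/mol for the barrier in electronic energy above the separated molecules at ωB97M-V/def2-TZVP//B3LYP-D3(BJ)/def2-SVP in the gas phase was 9.1 kcal/mol too high.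

Now the same saddle point in other kinds of energy. Zero-point energy comes in with a 23.7 kcal/mol barrier above the separated molecules, in electronic energy with zero-point energy at ωB97M-V/def2-TZVP//B3LYP-D3(BJ)/def2-SVP in the gas phase. Enthalpy gives a 22.9 kcal/mol barrier above the separated molecules, in enthalpy at ωB97M-V/def2-TZVP//B3LYP-D3(BJ)/def2-SVP in the gas phase. Free energy brings a 37.2 kcal/mol barrier above the separated molecules, in free energy (harmonic, 1 atm) at ωB97M-V/def2-TZVP//B3LYP-D3(BJ)/def2-SVP in the gas phase. The treatment of low modes enters with a 37.7 kcal/mol barrier above the separated molecules, in free energy (low modes after Grimme, 1 atm) at ωB97M-V/def2-TZVP//B3LYP-D3(BJ)/def2-SVP in the gas phase. For dissolved species, the standard state is the reference concentration at which every species is counted, a molar one in place of a gas pressure. That choice brings a 35.3 kcal/mol barrier above the separated molecules, in free energy (harmonic, 1 M) at ωB97M-V/def2-TZVP//B3LYP-D3(BJ)/def2-SVP in the gas phase. With the low modes treated the other way, the calculation has a 35.8 kcal/mol barrier above the separated molecules, in free energy (low modes after Grimme, 1 M) at ωB97M-V/def2-TZVP//B3LYP-D3(BJ)/def2-SVP in the gas phase.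

Next, the functionals on fixed geometries: one set of structures, the saddle point and the minima on both sides as optimised at B3LYP-D3(BJ)/def2-SVP, gives a barrier in electronic energy above the separated molecules in the gas phase of 20.3 kcal/mol at B3LYP-D3(BJ)/def2-SVP, 16.9 kcal/mol at PBE0-D3(BJ)/def2-SVP, 22.4 kcal/mol at ωB97X-D/def2-SVP and 21.9 kcal/mol at ωB97M-V/def2-TZVP. The shifts, one by one: set against B3LYP-D3(BJ)/def2-SVP, PBE0-D3(BJ)/def2-SVP//B3LYP-D3(BJ)/def2-SVP lowers the barrier, counted from the separated molecules, by 3.4 kcal/mol; both barriers are in electronic energy in the gas phase. Set against B3LYP-D3(BJ)/def2-SVP, ωB97X-D/def2-SVP//B3LYP-D3(BJ)/def2-SVP raises the barrier, counted from the separated molecules, by 2.1 kcal/mol; both barriers are in electronic energy in the gas phase.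

Solvent comes last, two media with two models each. Starting with the first medium, the barrier, counted from the separated molecules, moves by 0.5 kcal/mol on the way from the gas phase into a conductor-like polarizable continuum model of acetonitrile, at B3LYP-D3(BJ)/def2-SVP, in electronic energy: the two values count as about the same. With its other model, the barrier, counted from the separated molecules, moves by 0.3 kcal/mol on the way from the gas phase into the SMD (solvation model based on density) continuum model of acetonitrile, at B3LYP-D3(BJ)/def2-SVP, in electronic energy: the two values count as about the same. Now the second medium: the barrier, counted from the separated molecules, moves by 0.3 kcal/mol on the way from the gas phase into a conductor-like polarizable continuum model of toluene, at B3LYP-D3(BJ)/def2-SVP, in electronic energy: the two values count as about the same. And its other model: the barrier, counted from the separated molecules, moves by 0.2 kcal/mol on the way from the gas phase into the SMD (solvation model based on density) continuum model of toluene, at B3LYP-D3(BJ)/def2-SVP, in electronic energy: the two values count as about the same.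

Where does the step lead? The two sides differ by a reaction energy of -3.0 kcal/mol between the separate, relaxed molecules of the two sides, in electronic energy at ωB97M-V/def2-TZVP//B3LYP-D3(BJ)/def2-SVP in the gas phase. The path has a reaction energy of 0.9 kcal/mol between the minima at the two ends of the path, in electronic energy at ωB97M-V/def2-TZVP//B3LYP-D3(BJ)/def2-SVP in the gas phase. The geometry's own level has a reaction energy of 8.1 kcal/mol between the minima at the two ends of the path, in electronic energy at B3LYP-D3(BJ)/def2-SVP in the gas phase. The blind forecast of -3.0 kcal/mol for the reaction energy in electronic energy between the separate, relaxed molecules of the two sides at ωB97M-V/def2-TZVP//B3LYP-D3(BJ)/def2-SVP in the gas phase was exactly right, which counts as a hit.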